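Notes for later, one step only.

The ring to keep in view is the ring of the reacting atoms at the transition state of `[CH:6]#[N+:4][NH-:7].COC(=O)CN1C(=O)[CH:3]=[CH:9]C1=O>>COC(=O)CN1C(=O)[C@@H:3]2[CH:6]=[N:4][NH:7][C@@H:9]2C1=O`: five atoms, C6, N4, N7, C9 and C3, in that order around.

Start with the left partner, `[CH:6]#[N+:4][NH-:7]`. It is a chain of three heavy atoms: C6 carries one hydrogen and a triple bond to N4, N4 carries a formal plus charge, and N7 carries one hydrogen and a formal minus charge. The two ends of that chain, C6 and N7, are the atoms that take on new bonds. The other molecule, `COC(=O)CN1C(=O)[CH:3]=[CH:9]C1=O`, is a cyclic imide: one nitrogen, two carbonyl carbons and the alkene pair C3 and C9. Each alkene carbon bears one hydrogen and one carbonyl group. As drawn the two are equivalent, so the connectivity of the product comes out the same whichever chain end meets whichever alkene carbon. The imide nitrogen carries a methylene group that leads to the methyl ester, and that side chain stays as drawn through the step.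

Now the bonds. Two bonds form: C6-C3 and N7-C9. C3-C9 drops to a single bond. The triple bond C6-N4 is a double bond in the product, `COC(=O)CN1C(=O)[C@H:9]2[NH:7][N:4]=[CH:6][C@H:3]2C1=O`. Reading that structure: the new ring shares C3-C9 with the imide ring, C6 keeps its hydrogen, and N7 keeps its hydrogen and stands between N4 and C9. The formal charges of the chain are gone as drawn, and C3 and C9 are now stereocentres.

How high is the barrier to get there?

Energies are electronic, at B3LYP-D3(BJ)/def2-SVP; the barrier is counted from the complex of the two partners; each number in a solvent rests on single points at the gas-phase geometries and is set against the gas phase; 0.5 kcal/mol or less counts as about the same. For this step the calculation finds a barrier of 5.0 kcal/mol in the gas phase. Acetonitrile leaves the barrier unchanged to the tenth of a kcal/mol in the conductor-like model and raises it by 0.2 kcal/mol in SMD: both count as about the same as in the gas phase. Toluene leaves the barrier unchanged to the tenth of a kcal/mol in the conductor-like model and raises it by 0.2 kcal/mol in SMD: both count as about the same as in the gas phase. In the conductor-like model the barrier comes out about the same in acetonitrile and in toluene: 0.0 kcal/mol apart. By charge is meant the IAO charge. The labelled atoms are C3 and C9, the alkene carbons of the imide ring, and C6, N4 and N7, the three-atom chain; at them C6-C3 and N7-C9 form, C6-N4 goes from triple to double as drawn, and C3-C9 drops to a single bond. Signs aside, the labelled atoms bear 0.17 e less charge at the transition state than at the reactant end of the path. Take 100 steps computed alike whose labelled atoms bear over 0.10 e less charge, signs aside, at the transition state: acetonitrile in the conductor-like model lowers the barrier in 31 of them, leaves it about the same in 36 and raises it in 33; this step is among the 36 with about the same barrier; in SMD acetonitrile leaves this step's barrier about the same.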